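Consider the rearrangement `C[CH:1](C)[CH:3](O)[CH:4]=[C:7]=O>>C[CH:1](C)[C:7](=O)/[CH:4]=[CH:3]\O`, in which an isopropyl group changes its place on a chain of three carbons. How high is the barrier of this step, and what are the C1-C3 and C1-C7 distances at the transition state? The convention for the answer is this: unless something else is named, an energy here is an electronic energy at B3LYP-D3/TZVP in the gas phase, and a barrier is counted from the reactant as the data set optimised it on its own. Bond orders and charges are ours, at B3LYP-D3(BJ)/def2-SVP on the geometries of the RGD1 data set; the energies are that set's own, at B3LYP-D3/TZVP; the set assigned the saddle point to this reaction with a trained classifier, and it reports no path followed from it at a DFT level. The data set lists this step in the opposite direction: the side told here as the reactant is the one that it lists as the product, and the barrier told here is counted from the data set's own energies of the saddle point and of that side.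

What does the reactant look like? In `C[CH:1](C)[CH:3](O)[CH:4]=[C:7]=O` the isopropyl carbon C1 is bonded to C3, the carbon that bears the hydroxyl group. C3 is bonded to C4, and C4 carries a double bond to the ketene carbon C7, which in turn is double-bonded to oxygen.

What does the product look like? In `C[CH:1](C)[C:7](=O)/[CH:4]=[CH:3]\O` the isopropyl carbon C1 is bonded to C7, which is now the carbon of a ketone. C7 holds a single bond to C4, and C4 holds a double bond to C3, which keeps its hydroxyl group.

Which bonds change, then? C1-C3 breaks and C1-C7 forms. In the chain, C7-C4 drops to a single bond, and C3-C4 rises to a double bond. No hydrogen changes its place, and the product is one molecule.

What kind of transition state does this ask for? C1 has to be held between C3 and C7 while C4 bridges these two, so the reacting atoms C1, C3, C4 and C7 form a ring of four.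

How long are the two bonds to C1 in that ring? For the saddle point the calculation gives 2.23 Å for C1-C3 and 2.10 Å for C1-C7 at the transition state.

How strong are these two contacts, and where does the chain stand? A word on the quantities is needed here: the charges are IAO charges and the bond orders are of Wiberg's kind, in the IAO basis, at B3LYP-D3(BJ)/def2-SVP on the data set's geometries. The migrating carbon is held by a C1-C3 bond order of 0.35 at the transition state and a C1-C7 bond order of 0.41. The chain beneath it shows a C7-C4 bond order of 1.47 and a C3-C4 bond order of 1.17.

How large a share of its change has each bond to C1 made? On the breaking bond, C1-C3 has made 64% of its change in bond order. On the forming bond, C1-C7 has made 42% of its change in bond order. For the position of the saddle point between the two sides, on average the two forming and breaking bonds stand at 53% of their change in bond order, and this is a central transition state.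

Does the migrating carbon carry charge in the ring? The calculation puts -0.20 e on C1 at the transition state, beside 0.21 e on C3 and 0.38 e on C7.

How high is the climb to this four-membered ring? The calculation gives a barrier of 62.8 kcal/mol in electronic energy at B3LYP-D3/TZVP in the gas phase (above the reactant as the data set optimised it on its own).

How do the two sides compare in energy? The calculation gives a -20.5 kcal/mol reaction energy in electronic energy at B3LYP-D3/TZVP in the gas phase (between the molecules of the two sides, each as the data set optimised it on its own).

What does the back reaction cost? For it the calculation gives a reverse barrier in electronic energy at B3LYP-D3/TZVP in the gas phase (above the product as the data set optimised it on its own) that comes to 83.3 kcal/mol.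

In short: a barrier of 62.8 kcal/mol in electronic energy at B3LYP-D3/TZVP in the gas phase (above the reactant as the data set optimised it on its own); C1-C3 at 2.23 Å and C1-C7 at 2.10 Å at the transition state.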